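Let us start with what hangs on the reacting atoms in `[H]/N=[CH:8]\[CH3:4].C[C:5](C)=[CH:3]N>>N=[C:8]=[CH2:4].C[CH:5](C)[CH2:3]N`. In the imine on the left of the board, C8 carries the nitrogen and H8, and its neighbour C4 is a methyl carbon that carries H4. In the other molecule, `C[C:5](C)=[CH:3]N`, C5 carries two methyl groups and a double bond to C3, and C3 carries the amino group and one hydrogen of its own. The bookkeeping is fixed by the drawing. C8-H8 and C4-H4 break, C5-H8 and C3-H4 form, C4-C8 rises to a double bond, and C5-C3 drops to a single bond. H8 goes from C8 to C5, and H4 goes from C4 to C3. Both hydrogens leave neighbouring carbons and both land on neighbouring carbons, so one molecule gives up two hydrogens and the other takes up two. One product is `[CH2:4]=[C:8]=N`, with C8 double-bonded on both sides, and the other is `C[CH:5](C)[CH2:3]N`, with C5 and C3 each carrying a new hydrogen. Traced as a closed loop, C4, C8, H8, C5, C3 and H4 make a ring of six atoms at the transition state.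

Before any number goes up, let us ask what one would expect from the structures alone. The forecaster reasoned that two carbon-hydrogen bonds must stretch at once in a cyclic array. It thought the cumulated ketenimine on the product side would push the climb higher still, and it guessed a figure for the barrier on that footing. The forecaster thought the hydrogenation of the enamine would only partly repay that ketenimine, and it expected a clearly endothermic step. It reasoned that the transition state should therefore be late. The forecaster judged C8-H8 to be the stiffer of the two breaking bonds, and it thought C5 with its two methyl groups would be the harder site for H8 to reach. It expected C8-H8 to change before C5-H8. It pictured both hydrogens moving in one concerted event with no intermediate on the way, and it expected a smooth run up to one transition state and down to the product pair.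

Now the calculation comes in. What follows is electronic energy at B3LYP-D3(BJ)/def2-SVP in the gas phase wherever nothing else is named, with each barrier counted from the complex of the two partners. Bond orders are Wiberg bond orders in the IAO basis. Three questions go on the board: where the top of the climb lies, what height that top has, and how the bonds change relative to one another.

We follow the path from the reactant end, and what we watch are the four bonds to H8 and H4. 2% into the stretch of the path in which the bonds change, the electronic energy at B3LYP-D3(BJ)/def2-SVP in the gas phase stands at 26.8 kcal/mol above the complex of the two partners; C5-H8 is 1.76 Å long (bond order 0.07), C3-H4 is 1.95 Å long (0.04), C8-H8 is 1.08 Å long (0.86), C4-H4 is 1.11 Å long (0.92).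

The next thing to look at is the top of the climb. Where does the transition state lie? The transition state lies at 50% of the stretch of the path in which the bonds change. How do the same four bonds stand there? 50% into the stretch of the path in which the bonds change, the electronic energy at B3LYP-D3(BJ)/def2-SVP in the gas phase stands at 67.1 kcal/mol above the complex of the two partners; C5-H8 is 1.29 Å long (bond order 0.54), C3-H4 is 1.37 Å long (0.48), C8-H8 is 1.44 Å long (0.38), C4-H4 is 1.41 Å long (0.46). On its place along the path, the blind forecast that the transition state would be late does not hold: judged by how far the bond changes have come, the transition state is central.

How high is that top? The calculation finds a 67.1 kcal/mol barrier in electronic energy above the complex of the two partners at B3LYP-D3(BJ)/def2-SVP in the gas phase. Right beside that comes a 72.9 kcal/mol barrier in electronic energy above the complex of the two partners at ωB97M-V/def2-TZVP//B3LYP-D3(BJ)/def2-SVP in the gas phase. The blind forecast of 48.0 kcal/mol for the barrier in electronic energy above the complex of the two partners at B3LYP-D3(BJ)/def2-SVP in the gas phase lies 19.1 kcal/mol under the calculated value.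

Next we take the two bonds that break. Along the path C8-H8 and C4-H4 change together.

Now the sequence of C8-H8 and C5-H8, the pair that shares H8. C8-H8 reaches half of its change at 46% of the stretch of the path in which the bonds change, and C5-H8 reaches half of its change at 47% of that stretch. The blind forecast that C8-H8 would change before C5-H8 along the path stays open: the calculation does not settle it.

How many stages does the path have? The forecast that the path would run in one stage holds: the path has a single stage.

Past the saddle point, we return to the same four distances close to the far end of the stretch. 99% into the stretch of the path in which the bonds change, the electronic energy at B3LYP-D3(BJ)/def2-SVP in the gas phase stands at 39.3 kcal/mol above the complex of the two partners; C5-H8 is 1.10 Å long (bond order 0.88), C3-H4 is 1.11 Å long (0.90), C8-H8 is 1.85 Å long (0.05), C4-H4 is 1.92 Å long (0.05). At 99% of that stretch the path is not yet at its end: the energy there lies 25.8 kcal/mol above the minimum at the product end of the path. For the whole step the calculation gives a 13.5 kcal/mol reaction energy in electronic energy between the minima at the two ends of the path at B3LYP-D3(BJ)/def2-SVP in the gas phase.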